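Which bonds are made and which are lost in `C/[CH:5]=[N+:9](/C)[O-:1].C/[N:7]=[CH:8]/CC(F)(F)F>>C[C@@H:5]1[N:9](C)[O:1][N:7](C)[C@H:8]1CC(F)(F)F`?

Two bonds have to be made, C5-C8 and O1-N7. C5-N9 drops to a single bond, and C8-N7 drops to a single bond. As drawn, from left to right, this step is a 1,3-dipolar cycloaddition of a nitrone to an imine. This way round is one of two ways in which these two partners could add; calculation alone does not settle which way such partners take in an experiment.

Let us take the molecules one at a time. In the nitrone, C5 is joined to N9 by a double bond, and C5 also carries a methyl group and one hydrogen. N9 bears the formal positive charge and a methyl group of its own, and it is bonded to O1, which bears the formal negative charge. In the imine, N7 carries a methyl group and is doubly bonded to C8. C8 carries one hydrogen and a methylene group, and that methylene group bears the trifluoromethyl group. The product `C[C@H:5]1[C@H:8](CC(F)(F)F)[N:7](C)[O:1][N:9]1C` is a single neutral molecule with a saturated five-membered ring, in which O1 stands between N9 and N7, and C5 is bonded to C8. The formal charges on N9 and O1 are gone on this side, and C5 and C8 are drawn as stereocentres.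

Each reaction energy is taken between the separate, relaxed molecules of the two sides; electronic energies in the gas phase are used throughout; both levels are run on one set of geometries, from B3LYP-D3(BJ)/def2-SVP. This step's reaction energy is 2.6 kcal/mol at B3LYP-D3(BJ)/def2-SVP and 0.0 kcal/mol at ωB97M-V/def2-TZVP: a shift of -2.6 kcal/mol. For this class (73 counted steps), the median shift is -2.9 kcal/mol, with eight of ten between -5.4 kcal/mol and -1.5 kcal/mol; this step, not one of those counted, lies inside that span. As to a further step of the class, the estimate of the reaction energy at ωB97M-V/def2-TZVP is the value at B3LYP-D3(BJ)/def2-SVP less 2.9 kcal/mol; 2.5 kcal/mol is the margin, that span's farthest reach from its median; it is the shift's spread that the margin measures: how near either level comes to the true value is another matter. On this step: 2.6 kcal/mol less 2.9 kcal/mol gives -0.3 kcal/mol, where ωB97M-V/def2-TZVP gives 0.0 kcal/mol; the difference, 0.3 kcal/mol, is inside the margin.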